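`C[C:2](Cl)=[CH2:1].N#Cc1cccc([C:9](=[O:7])[O:8][OH:4])c1>>C[C@:2]1(Cl)[CH2:1][O:4]1.N#Cc1cccc([C:9]([OH:7])=[O:8])c1`

`C[C:2](CC#N)=[CH2:1].N#Cc1cccc([C:9](=[O:7])[O:8][OH:4])c1>>C[C@:2]1(CC#N)[CH2:1][O:4]1.N#Cc1cccc([C:9]([OH:7])=[O:8])c1`

The two reactions drawn here belong to one class: read from left to right, each is an epoxidation of an alkene by a peracid (the Prilezhaev reaction).

The single change between the two structures is the group on C2: the chloro member carries a chlorine atom there, and the cyanomethyl member carries a methylene carbon that bears a cyano group. This group stands directly on a reacting atom, and C2 gains a bond to oxygen in the step. Everything else in the drawing is shared. Each alkene has a terminal methylene carbon, C1, double-bonded to C2, and C2 also bears a methyl group. The oxidant in both reactions is one molecule: a benzene ring with a cyano group and, meta to it, a peroxy acid group. In that group, C9 carries the carbonyl oxygen O7 and is bound to O8, and the terminal oxygen O4 links O8 to H4. As drawn, O4 passes from the peracid to the alkene: C1-O4 and C2-O4 form, O4-O8 and O4-H4 break, and H4-O7 forms. C1-C2 drops to a single bond, O8-C9 rises to a double bond, and C9-O7 drops to a single bond. The products are an epoxide, a three-membered ring of two carbon atoms and one oxygen atom, and a benzoic acid with its cyano group in place. On the epoxide, C2 bears the methyl group and the varied group; the hydroxyl group of the acid consists of O7 and H4.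

Each structure is optimised at B3LYP-D3(BJ)/def2-SVP, and the harmonic frequencies are computed on it at the same level; two barriers that lie 1.0 kcal/mol or less apart count as too close to call; the zero of both barriers is the separated molecules; the level B3LYP-D3(BJ)/def2-SVP and the gas phase apply to every barrier here; 298.15 K and 1 atm, ideal gas, are the conditions of the free energies; at the saddle point the two molecules move as one: of two molecules' translation and rotation only one molecule's is left, and the free energy counts that loss where the electronic energy does not. For the chloro member the barrier in electronic energy is 12.2 kcal/mol, for the cyanomethyl member it is 10.4 kcal/mol, a gap of 1.8 kcal/mol with the cyanomethyl member as the lower. The chloro member comes to a barrier of 23.0 kcal/mol in free energy, the cyanomethyl member to one of 21.3 kcal/mol: the two lie 1.7 kcal/mol apart, and the cyanomethyl member has the lower barrier. From electronic energy to free energy the chloro member's barrier moves by +10.8 kcal/mol and the cyanomethyl member's by +10.9 kcal/mol; the cyanomethyl member's barrier less the chloro member's makes a gap of -1.8 kcal/mol before the change and of -1.7 kcal/mol after, a move of 0.1 kcal/mol. Among 551 counted pairs that 404 reactions of the class form, 10.9 kcal/mol is the median size of a barrier's move and 0.3 kcal/mol that of a gap's; eight of ten gaps move by 0.8 kcal/mol or less; 390 of the pairs have a gap that is called in electronic energy: in free energy the order is kept in 361 of these, turned round in none and too close to call in 29; this pair is among those counted. With a further pair of the class in view, the gap in electronic energy stands for the gap in free energy, give or take 0.8 kcal/mol in eight cases of ten; against a gap's 0.3 kcal/mol, a barrier's own median move is 10.9 kcal/mol: twice as much or more; the 0.8 kcal/mol comes from the spread of the gaps' moves and says nothing of the error of the harmonic treatment. For this pair the gap's move is 0.1 kcal/mol: within the 0.8 kcal/mol that covers eight cases of ten; the cyanomethyl member has the lower barrier in electronic energy and in free energy alike: the order holds.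

How often such an estimate holds was counted on some computed cases of the class; for further cases it may hold less often.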